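What can be trusted before any number? Only the drawing. `CC(=O)/[CH:8]=[N+:3](/C)[O-:6]` carries an acetyl group on C8 and a methyl group on N3, with a formal positive charge on N3 and a formal negative charge on O6. `CCOC[C:2]#[CH:9]` carries an ethoxymethyl group on C2, and C9 at the other end of the triple bond bears one hydrogen.

What has to be decided? Which end of the triple bond meets C8 and which meets O6. One way is drawn as `CC(=O)/[CH:8]=[N+:3](/C)[O-:6].CCOC[C:2]#[CH:9]>>CCOC[C:2]1=[CH:9][C@@H:8](C(C)=O)[N:3](C)[O:6]1`: C8-C9 forms and O6-C2 forms, the substituted carbon at oxygen path. The other is `CC(=O)/[CH:8]=[N+:3](/C)[O-:6].CCOC[C:2]#[CH:9]>>CCOC[C:2]1=[CH:9][O:6][N:3](C)[C@@H:8]1C(C)=O`: C8-C2 forms and O6-C9 forms, the substituted carbon at carbon path. Each product, `CCOC[C:2]1=[CH:9][C@@H:8](C(C)=O)[N:3](C)[O:6]1` and `CCOC[C:2]1=[CH:9][O:6][N:3](C)[C@@H:8]1C(C)=O`, is a ring of five atoms holding O6, N3, C8, C2 and C9. On both paths C8-N3 drops to a single bond and C2-C9 drops from a triple to a double bond.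

Can anything be said about the choice from the structures alone? The forecaster reasoned that the acetyl group would make the nitrone the electron-poor partner. It reasoned that the ethoxymethyl group would leave the alkyne slightly richer in electrons. The forecaster thought that the empty orbital of the nitrone would be concentrated on C8. It thought that the filled orbital of the alkyne would have its larger lobe on C9. The forecaster judged that C8 with C9 would give the better overlap. It argued as well that the small O6 would accept a substituted carbon more easily than C8 would. The forecaster expected that the substituted carbon at oxygen path would have the lower barrier.

Now the energies: energies are given in electronic energy at ωB97M-V/def2-TZVP//B3LYP-D3(BJ)/def2-SVP in the gas phase and a barrier is counted from the separated molecules, unless something else is named. The blind forecast that the substituted carbon at oxygen path would have the lower barrier does not hold: the barrier in electronic energy above the separated molecules at ωB97M-V/def2-TZVP//B3LYP-D3(BJ)/def2-SVP in the gas phase on the substituted carbon at oxygen path, 11.4 kcal/mol, and that on the substituted carbon at carbon path, 11.5 kcal/mol, are about the same.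

What do the two saddle points look like? At both transition states the reacting atoms form a ring of five atoms, and the carbonyl group on C8 is s-trans. Charges are IAO charges and bond orders are Wiberg bond orders in the IAO basis, at B3LYP-D3(BJ)/def2-SVP. How far has each new bond come on the substituted carbon at oxygen path? C8-C9 has covered 35% of the way to its product bond order at the transition state of the substituted carbon at oxygen path, and O6-C2 has covered 28% of the way to its product bond order. And on the substituted carbon at carbon path? C8-C2 has covered 32% of the way to its product bond order at the transition state of the substituted carbon at carbon path, and O6-C9 has covered 34% of the way to its product bond order. Do the two new bonds of that path differ in progress? At the transition state of the substituted carbon at carbon path, O6-C9 and C8-C2 are about equally far along. Where do the saddle points stand on their paths? The transition state is early in both paths.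

How large is the gap between the two barriers? The barrier in electronic energy above the separated molecules at ωB97M-V/def2-TZVP//B3LYP-D3(BJ)/def2-SVP in the gas phase of the substituted carbon at carbon path and that of the substituted carbon at oxygen path lie 0.1 kcal/mol apart, which counts as about the same. Can a path be named from that? The substituted carbon at oxygen path and the substituted carbon at carbon path lie too close to name a winner.

Next, the charges at the saddle points. The charge on C8 at the transition state of the substituted carbon at oxygen path, -0.08 e, and that at the transition state of the substituted carbon at carbon path, -0.09 e, are about the same. For the oxygen end, the charge on O6 at the transition state of the substituted carbon at carbon path, -0.40 e, is more positive than that at the transition state of the substituted carbon at oxygen path, -0.43 e. The carbons of the triple bond show 0.01 e on C2 at the transition state of the substituted carbon at oxygen path and -0.26 e on C9. Across the fork they show -0.09 e on C2 at the transition state of the substituted carbon at carbon path and -0.15 e on C9.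

What of the products? The reaction energy in electronic energy between the separate, relaxed molecules of the two sides at ωB97M-V/def2-TZVP//B3LYP-D3(BJ)/def2-SVP in the gas phase on the substituted carbon at oxygen path, -52.0 kcal/mol, is lower than that on the substituted carbon at carbon path, -49.8 kcal/mol. One pair of barriers remains: the barrier in electronic energy above the separated molecules at B3LYP-D3(BJ)/def2-SVP in the gas phase on the substituted carbon at oxygen path, 7.4 kcal/mol, and that on the substituted carbon at carbon path, 6.5 kcal/mol, are about the same.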